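`O=[C:1](C1CC1)[O:9][N-:7][C:6]([CH3:8])=[O:3]`

Start with what you can read off the anion as drawn. The formal negative charge sits on N7, and N7 has two neighbours: the acetyl carbon C6 and the oxygen O9. C6 holds the carbonyl oxygen O3 and the methyl carbon C8. O9 is bonded to C1, a carbonyl carbon that bears a cyclopropane ring, a ring of three carbons. Here is the whole step: `O=[C:1](C1CC1)[O:9][N-:7][C:6]([CH3:8])=[O:3]>>[CH3:8][N:7]=[C:6]=[O:3].O=[C:1](C1CC1)[O-:9]`. The step drawn here, read from left to right, is a Lossen rearrangement of an O-acyl hydroxamate anion to an isocyanate and a carboxylate ion.

Which bonds change? C8-N7 forms, C8-C6 breaks and N7-O9 breaks. So the methyl group moves from C6 to N7, and the nitrogen-oxygen link is cut. C6 ends up between N7 and O3 in the isocyanate, and O9 ends up as an oxygen of the carboxylate ion.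

What would you anticipate from the structures alone? The forecaster pictured the nitrogen lone pair pushing into N7-O9 and C8 sliding from C6 onto N7 in one motion, but it was mistaken about the lone pair, which pushes into C6-N7 to make that a double bond. The forecaster reasoned that a methyl group would be a poor migrating group, with no pi system to help it across. It argued that the carboxylate would be an excellent leaving group, and that the medium should help the spread-out charge of that ion. The forecaster judged that these effects would pull against each other in the barrier. The forecaster expected the step as a whole to run downhill. It reasoned that strong bonds would form in the isocyanate and that a weak nitrogen-oxygen bond would be lost. It thought that the charge would gain from moving off nitrogen onto the carboxylate.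

Let us fix the terms of the count: the level is ωB97M-V/def2-TZVP//B3LYP-D3(BJ)/ma-def2-SVP (with p functions on hydrogen) in a conductor-like polarizable continuum model of water and the energies are given in electronic energy, unless something else is named; a barrier is counted from the reactant at its lowest located minimum; the geometries were optimised in that medium too. How high does the saddle point stand? The calculation gives a barrier of 31.0 kcal/mol in electronic energy above the reactant at its lowest located minimum at ωB97M-V/def2-TZVP//B3LYP-D3(BJ)/ma-def2-SVP (with p functions on hydrogen) in a conductor-like polarizable continuum model of water. The blind forecast of 27.0 kcal/mol for the barrier in electronic energy above the reactant at its lowest located minimum at ωB97M-V/def2-TZVP//B3LYP-D3(BJ)/ma-def2-SVP (with p functions on hydrogen) in a conductor-like polarizable continuum model of water lies 4.0 kcal/mol under the calculated value.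

Does the starting point matter? Change it and you have a barrier of 30.9 kcal/mol in electronic energy above the minimum at the reactant end of the path at ωB97M-V/def2-TZVP//B3LYP-D3(BJ)/ma-def2-SVP (with p functions on hydrogen) in a conductor-like polarizable continuum model of water.

What happens at other levels of theory? On the geometries optimised at B3LYP-D3(BJ)/ma-def2-SVP (with p functions on hydrogen), the saddle point's and those of the minima on both sides, the barrier in electronic energy above the reactant at its lowest located minimum in a conductor-like polarizable continuum model of water comes to 29.3 kcal/mol at B3LYP-D3(BJ)/ma-def2-SVP (with p functions on hydrogen), 26.0 kcal/mol at B3LYP-D3(BJ)/def2-TZVP, 31.8 kcal/mol at M06-2X/def2-TZVP, 30.3 kcal/mol at PBE0-D3(BJ)/def2-TZVP and 31.0 kcal/mol at ωB97M-V/def2-TZVP.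

Where does the step lead? The path ends with a -27.2 kcal/mol reaction energy in electronic energy between the minima at the two ends of the path at ωB97M-V/def2-TZVP//B3LYP-D3(BJ)/ma-def2-SVP (with p functions on hydrogen) in a conductor-like polarizable continuum model of water. The calculation also has a -30.9 kcal/mol reaction energy in electronic energy between the minima at the two ends of the path at B3LYP-D3(BJ)/ma-def2-SVP (with p functions on hydrogen) in a conductor-like polarizable continuum model of water. The step shows a -23.9 kcal/mol reaction energy in electronic energy between the separate, relaxed molecules of the two sides at ωB97M-V/def2-TZVP//B3LYP-D3(BJ)/ma-def2-SVP (with p functions on hydrogen) in a conductor-like polarizable continuum model of water. The blind forecast of -30.0 kcal/mol for the reaction energy in electronic energy between the separate, relaxed molecules of the two sides at ωB97M-V/def2-TZVP//B3LYP-D3(BJ)/ma-def2-SVP (with p functions on hydrogen) in a conductor-like polarizable continuum model of water lies 6.1 kcal/mol under the calculated value.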